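`N#CC[N:9]=[N+:3]=[N-:1].C[C:5](C)=[CH2:2]>>C[C:5]1(C)[N:1]=[N:3][N:9](CC#N)[CH2:2]1`

`N#CC[N:9]=[N+:3]=[N-:1].CCO[C:5](C)=[CH2:2]>>CCO[C@@:5]1(C)[N:1]=[N:3][N:9](CC#N)[CH2:2]1`

As drawn, from left to right, either reaction is a 1,3-dipolar cycloaddition of an azide to an alkene.

The single change between the two structures sits on C5 of the alkene: the methyl member has a methyl group there, and the ethoxy member has an ethoxy group, joined through its oxygen, in that place. The other substituent on C5 is a methyl group in both. The second partner is the same molecule in both reactions, an azide: a chain of three nitrogens, N9, N3 and N1, with a cyanomethyl group on N9. In each alkene, C2 is the unsubstituted methylene end of the double bond and C5 is the substituted end. Two bonds form, the same in both reactions: N9-C2 and N1-C5. No bond breaks as drawn: C2-C5 drops to a single bond, and N9-N3 drops to a single bond. The changed group stands directly on C5, an atom that gains a new bond. Each product is a ring of five atoms, C5, N1, N3, N9 and C2, with a double bond between N1 and N3. C5 bears two methyl groups in the methyl member's product; in the ethoxy member's product it bears a methyl and an ethoxy group and is a stereocentre.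

A barrier means, for both members, the height above the separated molecules; two barriers that lie 1.0 kcal/mol or less apart count as too close to call; each structure is the one optimised in the gas phase, with the solvent model added by a single-point calculation; every barrier below is an electronic energy at B3LYP-D3(BJ)/def2-SVP. The methyl member comes to a barrier of 13.2 kcal/mol in the gas phase, the ethoxy member to one of 16.2 kcal/mol, a gap of 3.0 kcal/mol with the methyl member as the lower. In a conductor-like polarizable continuum model of toluene, the methyl member has a barrier of 14.3 kcal/mol and the ethoxy member one of 17.1 kcal/mol: the two lie 2.8 kcal/mol apart, and the methyl member has the lower barrier. The barriers move by +1.1 kcal/mol for the methyl member and by +0.9 kcal/mol for the ethoxy member between the gas phase and the conductor-like model of toluene: the gap (the ethoxy member's barrier less the methyl member's) goes from +3.0 kcal/mol to +2.8 kcal/mol and so moves by 0.2 kcal/mol. Among 490 counted pairs that 505 reactions of the class form, the median size of a barrier's move is 0.8 kcal/mol, that of a gap's move 0.3 kcal/mol; 0.6 kcal/mol or less is the move of eight gaps in ten; among the 278 pairs with a called gap in the gas phase the order is the same in the conductor-like model of toluene for 253, the other way round for none and too close to call for 25; this pair is one of those counted. When a further pair of the class is taken up, the gap in the gas phase carries over to the conductor-like model of toluene as it is, within 0.6 kcal/mol in eight cases of ten; a single barrier is another matter: its median move, 0.8 kcal/mol, is at least twice the gap's, 0.3 kcal/mol; none of these numbers says how accurate the continuum model is. Worked on this pair: a move of 0.2 kcal/mol, within the allowance of 0.6 kcal/mol; the pair's order holds: the methyl member has the lower barrier in the gas phase and in the conductor-like model of toluene.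

How often such an estimate holds was counted on some computed cases of the class; for further cases it may hold less often.

Outside that comparison, on the same geometries, the more reliable ωB97M-V/def2-TZVP gives gas-phase barriers of 19.4 kcal/mol for the methyl member and 23.3 kcal/mol for the ethoxy member.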